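`CO[C:8](=[S:1])[O:4][c:6]1ccc(-c2ccccc2Cl)cc1`

On C8 sit three groups: a methoxy group, a sulfur S1 joined by a double bond, and an oxygen O4 joined by a single bond. O4 carries an aryl ring through C6. That ring bears, para to C6, a second ring with a chlorine next to the bond between the two rings.

The step as drawn is `CO[C:8](=[S:1])[O:4][c:6]1ccc(-c2ccccc2Cl)cc1>>CO[C:8]([S:1][c:6]1ccc(-c2ccccc2Cl)cc1)=[O:4]`. As drawn, from left to right, this step is a 1,3 shift of an aryl group from oxygen to sulfur in O-aryl thiono compounds. C6-S1 forms and C6-O4 breaks, O4-C8 rises to a double bond, and C8-S1 drops to a single bond.

How high is the saddle point between these two structures, and does the answer stay one number? Unless something else is named, an energy here is an electronic energy at ωB97M-V/def2-TZVP on geometries from B3LYP-D3(BJ)/def2-SVP in the gas phase and a barrier is counted from the reactant at its lowest located minimum. For the passage of the aryl group from O4 to S1, the calculation finds a barrier that comes to 45.1 kcal/mol in electronic energy above the reactant at its lowest located minimum at ωB97M-V/def2-TZVP//B3LYP-D3(BJ)/def2-SVP in the gas phase.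

What becomes of that figure when the vibrations enter? Zero-point energy is the energy that the vibrations of a molecule keep in their ground state. With that term included, the same saddle point has a barrier that comes to 43.4 kcal/mol in electronic energy with zero-point energy above the reactant at its lowest located minimum at ωB97M-V/def2-TZVP//B3LYP-D3(BJ)/def2-SVP in the gas phase. Enthalpy comes next, and here the step has a barrier that comes to 43.3 kcal/mol in enthalpy above the reactant at its lowest located minimum at ωB97M-V/def2-TZVP//B3LYP-D3(BJ)/def2-SVP in the gas phase.

And free energy? The harmonic treatment arrives at a barrier that comes to 44.3 kcal/mol in free energy (harmonic, 1 atm) above the reactant at its lowest located minimum at ωB97M-V/def2-TZVP//B3LYP-D3(BJ)/def2-SVP in the gas phase. With the low modes handled apart, the step has a barrier that comes to 43.6 kcal/mol in free energy (low modes after Grimme, 1 atm) above the reactant at its lowest located minimum at ωB97M-V/def2-TZVP//B3LYP-D3(BJ)/def2-SVP in the gas phase. On passing to the other standard state, the harmonic treatment yields a barrier that comes to 44.3 kcal/mol in free energy (harmonic, 1 M) above the reactant at its lowest located minimum at ωB97M-V/def2-TZVP//B3LYP-D3(BJ)/def2-SVP in the gas phase. The same passage with the low modes handled apart yields a barrier that comes to 43.6 kcal/mol in free energy (low modes after Grimme, 1 M) above the reactant at its lowest located minimum at ωB97M-V/def2-TZVP//B3LYP-D3(BJ)/def2-SVP in the gas phase.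

How do these kinds of energy act at the level that produced the geometries? Starting with the vibrational term, at B3LYP-D3(BJ)/def2-SVP in the gas phase, electronic energy with zero-point energy in place of electronic energy lowers the barrier, counted from the reactant at its lowest located minimum, by 1.7 kcal/mol. For enthalpy, at B3LYP-D3(BJ)/def2-SVP in the gas phase, enthalpy in place of electronic energy lowers the barrier, counted from the reactant at its lowest located minimum, by 1.8 kcal/mol. For the harmonic treatment, at B3LYP-D3(BJ)/def2-SVP in the gas phase, free energy (harmonic, 1 atm) in place of electronic energy moves the barrier, counted from the reactant at its lowest located minimum, by 0.8 kcal/mol: the two values count as about the same. With the low modes handled apart, at B3LYP-D3(BJ)/def2-SVP in the gas phase, free energy (low modes after Grimme, 1 atm) in place of electronic energy lowers the barrier, counted from the reactant at its lowest located minimum, by 1.5 kcal/mol.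

What happens when the structures stay fixed and only the method of the energy is exchanged? One set of structures, the saddle point and the minima on both sides as optimised at B3LYP-D3(BJ)/def2-SVP, gives a barrier in electronic energy above the reactant at its lowest located minimum in the gas phase of 43.6 kcal/mol at B3LYP-D3(BJ)/def2-SVP, 42.3 kcal/mol at B3LYP-D3(BJ)/6-31G(d), 48.2 kcal/mol at M06-2X/6-31G(d), 47.5 kcal/mol at M06-2X/def2-TZVP and 45.1 kcal/mol at ωB97M-V/def2-TZVP. Staying with the same functional and exchanging the basis set, in electronic energy in the gas phase, the change from B3LYP-D3(BJ)/def2-SVP to B3LYP-D3(BJ)/6-31G(d)//B3LYP-D3(BJ)/def2-SVP lowers the barrier, counted from the reactant at its lowest located minimum, by 1.3 kcal/mol. Turning to the other functional, in electronic energy in the gas phase, the change from B3LYP-D3(BJ)/def2-SVP to M06-2X/6-31G(d)//B3LYP-D3(BJ)/def2-SVP raises the barrier, counted from the reactant at its lowest located minimum, by 4.6 kcal/mol. With a further basis set for that functional, in electronic energy in the gas phase, the change from B3LYP-D3(BJ)/def2-SVP to M06-2X/def2-TZVP//B3LYP-D3(BJ)/def2-SVP raises the barrier, counted from the reactant at its lowest located minimum, by 3.9 kcal/mol.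

Where does the step lead, once the aryl group stands on S1? The product has a reaction energy of -16.5 kcal/mol in electronic energy between the minima at the two ends of the path at B3LYP-D3(BJ)/def2-SVP in the gas phase. The path also ends with a reaction energy of -18.4 kcal/mol in electronic energy between the minima at the two ends of the path at ωB97M-V/def2-TZVP//B3LYP-D3(BJ)/def2-SVP in the gas phase.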